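On seeing `COC(=O)[C:11]1=[CH:8][C@H:5]2[CH2:9][CH2:3][C@@H:6]1[C:10](C#N)=[C:2]2C#N>>COC(=O)[c:11]1[cH:8][cH:5][c:2](C#N)[c:10](C#N)[cH:6]1.[CH2:9]=[CH2:3]`, the first thought of somebody holding only the structures goes to the two-carbon bridge. C9 and C3 make up that bridge, and they tie C5 to C6. The carbon ring of the reactant has six members. C11 bears the ester group, C10 and C2 each bear a cyano group, and C8 bears only a hydrogen. C5-C9 and C6-C3 break, the bridge leaves as `C=C`, and the ring stays behind as the arene `COC(=O)c1ccc(C#N)c(C#N)c1`.

As drawn, from left to right, this step is a retro-Diels-Alder loss of an alkene from a bicyclooctadiene to an arene.

The forecaster reasoned that the freed ring would be a benzene ring with all three groups conjugated to it. It expected a strongly exergonic step from that gain. That should place the transition state early, with the breaking bonds only moderately stretched. The forecaster argued that the two bonds would differ slightly in their surroundings. C6 should feel two withdrawing neighbours in C11 and C10, and C5 should feel only C2. The forecaster expected C6-C3 to be slightly longer than C5-C9 at the transition state. Both bonds should still stretch by close to the same amount in one concerted move. On the barrier, the forecaster reasoned that two sigma bonds must lengthen before the new ring pays anything back. The new ring and the withdrawing groups should then bring the barrier down from that of the unsubstituted case.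

Now to the structures themselves. The reactant has a C5-C9 distance of 1.57 Å at the reactant end of the path and a C6-C3 distance of 1.57 Å. The calculation locates a saddle point with a single imaginary frequency of 523i cm-1. At the bridge bond on C5, this structure has a C5-C9 distance of 2.15 Å at the transition state, and the forecast of 2.18 Å for C5-C9 came out 0.03 Å too long, which counts as a hit. The bridge bond on C6 comes with a C6-C3 distance of 2.09 Å. The forecast of 2.24 Å for C6-C3 came out 0.15 Å too long, which counts as a hit. Set side by side, C5-C9 at the transition state, 2.15 Å, is longer than C6-C3, 2.09 Å. The forecast that C6-C3 would be slightly longer than C5-C9 does not hold. In the motion across the saddle point, C5-C9 makes up 46% of the stretching of the two breaking bonds in the imaginary mode, and C6-C3 makes up 54% of the stretching of the two breaking bonds in the imaginary mode.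

How far has the electron count in these bonds moved? The charges are IAO charges and the bond orders are of Wiberg's kind, in the IAO basis, at B3LYP-D3(BJ)/def2-SVP. The bond order of C5-C9 at the transition state, 0.43, and that of C6-C3, 0.47, are about the same. The departing bridge, C3-C9, shows a bond order of 1.44 for C3-C9 at the transition state. Around the ring, the two bonds at C5 carry a bond order of 1.23 for C5-C8 and a bond order of 1.18 for C5-C2. The two bonds at C6 carry a bond order of 1.18 for C11-C6 and a bond order of 1.18 for C6-C10. The two bonds drawn double in the reactant stand at a bond order of 1.58 for C8-C11 and a bond order of 1.47 for C10-C2. Back at the bridge, C5-C9 stands at 54% of its change in bond order, and C6-C3 stands at 51% of its change in bond order. The two breaking bonds have made 53% of their change in bond order on average. The blind forecast that the transition state would be early does not hold: this is a central transition state. C5-C9 and C6-C3 are about equally far along at the transition state, and the structure has a synchronicity of 0.97 at the transition state. Along the path the bonds change in one stage.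

That leaves the energies. Unless something else is named, an energy here is a free energy (low modes after Grimme, 1 atm) at ωB97M-V/def2-TZVP on geometries from B3LYP-D3(BJ)/def2-SVP in the gas phase, and a barrier is counted from the minimum at the reactant end of the path. Between the two ends, the calculation has a reaction energy in free energy (low modes after Grimme, 1 atm) between the minima at the two ends of the path at ωB97M-V/def2-TZVP//B3LYP-D3(BJ)/def2-SVP in the gas phase that comes to -2.6 kcal/mol. At this level and between these minima, the products lie higher than the forecast of a strongly exergonic step implied. For the climb to the saddle point, it arrives at a barrier in free energy (low modes after Grimme, 1 atm) above the minimum at the reactant end of the path at ωB97M-V/def2-TZVP//B3LYP-D3(BJ)/def2-SVP in the gas phase that comes to 33.0 kcal/mol. The blind forecast of 31.0 kcal/mol for the barrier in free energy (low modes after Grimme, 1 atm) above the minimum at the reactant end of the path at ωB97M-V/def2-TZVP//B3LYP-D3(BJ)/def2-SVP in the gas phase came out 2.0 kcal/mol too low, which counts as a hit.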